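Which bonds have to be made and broken in `C[C:6]1=[C:7](C(F)F)[CH2:1][CH:2]=[CH:4][CH2:10]1>>C[c:6]1[c:7](C(F)F)[cH:1][cH:2][cH:4][cH:10]1.[H][H]`?

As drawn, from left to right, this step is a loss of dihydrogen from a cyclohexa-1,4-diene to an arene.

The one bond to make is H1-H10, between two hydrogens that start on different carbons. Two bonds break to supply them: H1-C1 and C10-H10. C1 and C10 each carry two hydrogens in the reactant and one in the product. The ring of the diene has six carbons. C1 and C10 have no bond between them: C2 and C4 link them on one side, C7 and C6 on the other. C1 is bonded to C7, which bears the difluoromethyl group, and C10 is bonded to C6, which bears the methyl group. In the reactant, C7-C6 and C4-C2 are drawn as double bonds, and C1-C7, C1-C2, C6-C10 and C10-C4 as single bonds. In the product `C[c:6]1[cH:10][cH:4][cH:2][cH:1][c:7]1C(F)F` these are drawn alike, as bonds of the arene ring. H1 and H10 leave as `[H][H]`, the second product.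

All barriers rest on electronic energies from B3LYP-D3(BJ)/def2-SVP; the geometries are those optimised in the gas phase, and a solvent model enters by single-point energies on them; barriers are heights above the reactant at its lowest located minimum. This step's barrier is 47.0 kcal/mol in a conductor-like polarizable continuum model of acetonitrile and 47.3 kcal/mol in the SMD (solvation model based on density) continuum model of acetonitrile: a change of +0.3 kcal/mol. With 117 steps of this class counted, a median shift of +0.3 kcal/mol is found, and a span of +0.2 kcal/mol to +0.3 kcal/mol for eight of ten; this step, itself counted, lies at the upper edge of that span. Should a further step of the class come up, its barrier in the conductor-like model of acetonitrile plus 0.3 kcal/mol stands for the one in the SMD model of acetonitrile, the margin being 0.1 kcal/mol, the farthest that the span runs from its median; that margin is on the change of model alone. Put to this step, the rule gives 47.0 kcal/mol plus 0.3 kcal/mol, or 47.3 kcal/mol: to the tenth the barrier computed in the SMD model of acetonitrile; without the 0.3 kcal/mol of the rule the gap is 0.3 kcal/mol.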